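`COC/[CH:6]=[CH:1]/[CH:2]=[CH2:4].O=[N+]([O-])[CH:7]=[CH2:3]>>COC[C@@H:6]1[CH:1]=[CH:2][CH2:4][CH2:3][C@H:7]1[N+](=O)[O-]`

`FC(F)(F)/[CH:6]=[CH:1]/[CH:2]=[CH2:4].O=[N+]([O-])[CH:7]=[CH2:3]>>O=[N+]([O-])[C@H:7]1[C@H:6](C(F)(F)F)[CH:1]=[CH:2][CH2:4][CH2:3]1`

As drawn, from left to right, either reaction is a Diels-Alder reaction.

The methoxymethyl member and the trifluoromethyl member share one dienophile, nitroethene: a two-carbon alkene with the nitro group on C7 and a methylene end at C3. They also share the four-carbon frame of the diene, in which the double bonds C4-C2 and C1-C6 flank the single bond C2-C1, and C4 is a terminal methylene. In each reaction two bonds form, C4-C3 and C6-C7, and none breaks. C4-C2, C1-C6 and C3-C7 each drop to a single bond, and C2-C1 rises to a double bond. The one group that is changed sits on C6, a reacting atom that gains a bond in C6-C7: in the methoxymethyl member it is a methylene carbon carrying a methoxy oxygen, in the trifluoromethyl member a carbon carrying three fluorines. Each product is a cyclohexene whose six-membered ring runs C6, C1, C2, C4, C3, C7, with its one double bond at C2-C1. The nitro group stands on C7, and the changed group stands on the neighbouring ring atom C6. C3 and C4 are ring methylenes.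

The barriers are told in electronic energy, in the gas phase; the energies at both levels rest on the geometries optimised at B3LYP-D3(BJ)/def2-SVP; the two barriers have one kind of zero: the separated molecules; which barrier is the lower is said only for gaps over 1.0 kcal/mol.

The barriers at M06-2X/def2-TZVP are 11.0 kcal/mol for the methoxymethyl member and 16.9 kcal/mol for the trifluoromethyl member: the methoxymethyl member has the lower one, by 5.9 kcal/mol.

The methoxymethyl member comes to a barrier of 12.5 kcal/mol at ωB97M-V/def2-TZVP, the trifluoromethyl member to one of 18.1 kcal/mol: the two lie 5.6 kcal/mol apart, and the methoxymethyl member has the lower barrier.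

The change from M06-2X/def2-TZVP to ωB97M-V/def2-TZVP moves the methoxymethyl member's barrier by +1.5 kcal/mol and the trifluoromethyl member's by +1.2 kcal/mol: the gap (the trifluoromethyl member's barrier less the methoxymethyl member's) goes from +5.9 kcal/mol to +5.6 kcal/mol and so moves by 0.3 kcal/mol.

Across 3,577 counted pairs of 3,821 reactions in this class, by size, the median move is 0.8 kcal/mol for a barrier and 0.2 kcal/mol for a gap, and eight gaps of ten move by 0.3 kcal/mol or less; where the gap is called at M06-2X/def2-TZVP, in 1,957 pairs, the order holds at ωB97M-V/def2-TZVP in 1,832, turns in none and is too close to call in 125; this pair is one of those counted.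

Where a further pair of the class comes in, what the gap is at M06-2X/def2-TZVP serves as the estimate at ωB97M-V/def2-TZVP, and 0.3 kcal/mol is what eight of ten keep within; a barrier by itself moves by 0.8 kcal/mol in the median, at least twice as far as a gap (0.2 kcal/mol); none of these numbers says how accurate either level is.

This pair's own move of the gap, 0.3 kcal/mol, lies within the 0.3 kcal/mol of eight in ten; the pair's order holds: the methoxymethyl member has the lower barrier at M06-2X/def2-TZVP and at ωB97M-V/def2-TZVP.

How often such an estimate holds was counted on some computed cases of the class; for further cases it may hold less often.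

The members are compared by their exo transition states, and the endo ones are left out.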